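`[CH:5]#[N+:3][CH2-:6].N#CC[N:1]=[CH2:8]>>N#CC[N:1]1[CH2:6][N:3]=[CH:5][CH2:8]1`

`c1ccc([C:5]#[N+:3][CH2-:6])cc1.N#CC[N:1]=[CH2:8]>>N#CC[N:1]1[CH2:6][N:3]=[C:5](c2ccccc2)[CH2:8]1`

The pair shown is made of two reactions of a single class: from left to right as drawn, a 1,3-dipolar cycloaddition of a nitrile ylide to an imine each time.

The single change between the two structures is the group on C5: hydrogen in the hydrogen member, phenyl in the phenyl member. On the left-hand side of each reaction stand two molecules. One is the nitrile ylide, in which C5 is triple-bonded to N3 and N3 is singly bonded to the methylene end C6; N3 carries a formal positive charge and C6 a formal negative one. The other is the imine common to both members, with a double bond between N1 and C8 and a cyanomethyl group on N1. On the right-hand side stands one neutral molecule, a five-membered ring of N1, C6, N3, C5 and C8, joined in that order. This side has two bonds that the left-hand side lacks: C5-C8 and C6-N1. No link between two atoms is gone. C8-N1 drops to a single bond, and the triple bond at N3 stands as a double bond to C5 in the ring. The varied group sits directly on C5, an atom whose bonds change, on both sides: at the end of the triple bond in the ylide, and on the ring carbon between N3 and C8 in the product.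

The structures of reactants and products were optimised once, at B3LYP-D3(BJ)/def2-SVP, and their harmonic frequencies come from that level too; either member's reaction energy is a difference between the separate, relaxed molecules of the two sides: right-hand side less left-hand side; the reaction energies compared come from the single level B3LYP-D3(BJ)/def2-SVP, for the gas phase; lower means further towards the negative; at 1.0 kcal/mol or less apart, two reaction energies are too close to call; the conditions behind a free energy are an ideal gas at 1 atm for each molecule, and 298.15 K; a product that is one molecule has less free motion than the two reactants had, and only the free energy counts that loss of entropy.

In electronic energy the reaction energy of the hydrogen member is -64.2 kcal/mol and that of the phenyl member -66.4 kcal/mol; the difference comes to 2.2 kcal/mol, and the lower value belongs to the phenyl member.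

The hydrogen member's reaction energy in free energy amounts to -45.5 kcal/mol, the phenyl member's to -47.1 kcal/mol; the phenyl member's reaction energy is the lower of the two, by 1.6 kcal/mol.

On paper, the phenyl member's reaction forwards and the hydrogen member's backwards add up to an exchange, whose energy is the phenyl member's reaction energy less the hydrogen member's.

The step from electronic energy to free energy changes the reaction energy of the hydrogen member by +18.7 kcal/mol and that of the phenyl member by +19.3 kcal/mol; the difference between the two changes by 0.6 kcal/mol, from -2.2 kcal/mol to -1.6 kcal/mol.

From 41 reactions of this class 41 pairs were formed and counted: the median sizes are 19.2 kcal/mol for the shift of a reaction energy and 0.3 kcal/mol for the change of a difference; in eight pairs out of ten the change stays at 0.5 kcal/mol or less; 35 pairs can be ranked in electronic energy, and in free energy the ranking is unchanged in 32, reversed in none and lost, as too close, in 3; that count includes this pair.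

For a pair of the class that was not counted, the difference in free energy can be put equal to the one in electronic energy, a rule that is off by 0.5 kcal/mol or less eight times out of ten; the lower member stays the lower in 32 of 35 pairs that can be ranked; single reaction energies are shifted at least twice as much, 19.2 kcal/mol against 0.3 kcal/mol in the median; what is measured is the change of the kind of energy, not the error of the harmonic treatment.

Carried over unchanged, this pair's difference would be off by 0.6 kcal/mol, outside the 0.5 kcal/mol allowed; in electronic energy as in free energy, the lower reaction energy belongs to the phenyl member.

How often such an estimate holds was counted on some computed cases of the class; for further cases it may hold less often.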